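How high is the barrier of this step? I turn to the drawing.

`[RhH2+:3]<-1<-2(<-[OH]C)(<-[P:6](CC[P:1]1(C(C)C)C(C)C)(C(C)C)C(C)C)<-[CH:4](=[CH2:5]2)CN1C(=S)S/C(C1)=C1\N(C)C=CC=C1>>[RhH+:3]<-1(<-[OH]C)([C@H:4]([CH3:5])CN2C/C(SC2=S)=C2\C=CC=CN2C)<-[P:6](CC[P:1]1(C(C)C)C(C)C)(C(C)C)C(C)C`

What happens here is a hydride shift from a cationic rhodium dihydride to the end carbon of a bound alkene. I hold the results back for now and read the structure myself. The neural network potential OrbMol v2 gave both energies and geometries. I start at the metal. Rh3 carries H3 and another hydrogen, and C4 and C5 sit on it side-on. At the start Rh3 holds bis(diisopropylphosphino)ethane and methanol. I note P1 and P6 on Rh3, tied by their bridge, each with isopropyl groups. The whole is a singly charged cation, treated without a counterion. C4 bears a methylene arm to a ring nitrogen, and beyond that nitrogen I find a ring with sulfur and then a methylated nitrogen ring. The alkene starts lined up with the bond from Rh3 to H3, so no turn is in the barrier. One arrangement of the ligands was computed.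

The forecaster saw the structures, the kind of step and a remark on the starting form, and no number. It took the metal for a crowded, electron-poor cation that held the alkene only loosely, with hydrides weakening whatever lay opposite them, and it judged H3 primed to move. It saw little reorganisation ahead, with H3 passing to the open end carbon C5 while C4 stayed on the metal as a secondary alkyl, at the cost of some crowding against the isopropyl groups. It let methanol stay on the metal and ease the passing loss of donation. It reasoned that a new carbon-hydrogen bond and a metal-alkyl bond, paid for by a metal-hydrogen bond and a weak alkene hold, made the step downhill. From that it committed to a low barrier and a fairly early saddle point, probably with some contact left between the metal and the moving hydrogen. It pictured the bond from the metal to H3 stretched only moderately there, with C5 still well away from H3.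

Now I open the calculation. C5-H3 forms, and Rh3-H3 and Rh3-C5 pass into an agostic contact. I take the metal first. Rh3-H3 reads 1.62 Å in the transition state, against 1.57 Å in the first minimum and 1.84 Å in the second minimum. For Rh3-H3 in the transition state the guess was 1.66 Å, 0.04 Å too long. At the transition state Rh3-C5 stands at 2.23 Å; it is 2.25 Å in the first minimum and 2.32 Å in the second minimum. Rh3-C4 is 2.16 Å in the transition structure and 2.08 Å in the second minimum. Then I check the phosphorus atoms. Rh3-P1 moves from 2.41 Å through 2.35 Å at the transition state to 2.25 Å. Rh3-P6 stands at 2.32 Å in the transition structure, against 2.27 Å in the first minimum and 2.37 Å in the second minimum. Next comes the alkene. C4-C5 is 1.38 Å in the first minimum, 1.42 Å at the saddle point and 1.49 Å in the second minimum. I follow the path to its end. In the second minimum C5-H3 is 1.19 Å. At the end H3 and C5 are held by Rh3 in an agostic contact, which the drawing omits. The saddle-point length of C5-H3 is left out, as the method fixes it less well. Last I turn to the energies. OrbMol v2 approximates ωB97M-V/def2-TZVPD, and a small network taught at that level on like steps corrected its electronic energies. The electronic energies contain no zero-point energy, while a hydrogen moves in this step. Gas-phase electronic energy is meant, measured from the starting form. I read off a 4.9 kcal/mol barrier. The path was followed from a single starting conformer. The end minus the start comes to 0.0 kcal/mol, and the two count as level. On the barrier the forecaster named 7.0 kcal/mol, which is 2.1 kcal/mol too high.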